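In `C/[C:9](O)=[C:6](\N)[N:3]=[C:7]=O` the carbon C9 bears a methyl group and a hydroxyl group and is drawn with a double bond to C6. C6 bears an amino group and is joined by a single bond to N3, the nitrogen of an isocyanate group whose middle carbon is C7. The four atoms C9, C6, N3 and C7 make a chain, and C7 carries the terminal oxygen. In the product `C[C:9]1(O)[C:7](=O)[N:3]=[C:6]1N` the ends of this chain are joined, so a ring of four atoms is closed. C9-C7 forms. C6-C9 drops to a single bond, C6-N3 rises to a double bond, and N3-C7 drops to a single bond, while C7 keeps its oxygen as a carbonyl group outside the ring.

From the structures the forecaster reasoned that the amino group and the hydroxyl group should push electron density onto C9, though it was probably mistaken about the hydroxyl group, which sits on C9 and pushes π density onto C6. It reasoned that oxygen and N3 should pull density away from C7, and that this pairing would ease the ring closure. Against this, the forecaster argued that the conjugation of the chain would be given up on the way and that the small ring with its saturated C9 should be costly. The product was therefore expected to lie not much below the reactant, and the transition state was expected to be late. The forecaster pictured the making of the new bond and the shift of the double bond as one motion, so that the path would run in one stage. Weighing help against cost, it guessed a barrier of middling height for a ring closure of this kind.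

Two conventions come next. For the energies, the level is B3LYP-D3(BJ)/def2-SVP in the gas phase and the energies are given in electronic energy, unless something else is named; a barrier is counted from the minimum at the reactant end of the path. For the bonds, charges are IAO charges and bond orders are Wiberg bond orders in the IAO basis.

The thing to watch along the path is the distance between the two chain ends. Near the top of the climb, at 27% of the stretch of the path in which the bonds change the electronic energy at B3LYP-D3(BJ)/def2-SVP in the gas phase is 36.5 kcal/mol above the minimum at the reactant end of the path, with C9-C7 at 2.15 Å (bond order 0.31). The summit itself stands as a 36.8 kcal/mol barrier in electronic energy above the minimum at the reactant end of the path at B3LYP-D3(BJ)/def2-SVP in the gas phase. A single-point refinement on the same geometries yields a 33.9 kcal/mol barrier in electronic energy above the minimum at the reactant end of the path at ωB97M-V/def2-TZVP//B3LYP-D3(BJ)/def2-SVP in the gas phase. On the height, the blind forecast of 32.0 kcal/mol for the barrier in electronic energy above the minimum at the reactant end of the path at B3LYP-D3(BJ)/def2-SVP in the gas phase came out 4.8 kcal/mol too low.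

Where on the path does the summit lie? In the calculation, the transition state comes at 32% of the stretch of the path in which the bonds change. The blind forecast that the transition state would be late does not hold: judged by how far the bond changes have come, the transition state is central.

Beyond the summit the same pair of atoms remains the thing to look at. On the product side, at 75% of the stretch of the path in which the bonds change the electronic energy at B3LYP-D3(BJ)/def2-SVP in the gas phase is 26.6 kcal/mol above the minimum at the reactant end of the path, with C9-C7 at 1.75 Å (bond order 0.76). As to the number of stages, the blind forecast that the path would run in one stage holds: the path has a single stage.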